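Let us start with what is drawn on the board, `CO[C:1]([O:9][CH2:6][C:4](Br)=[CH2:5])=[CH2:3]`. C1 carries a methoxy group and the methylene end C3, and through O9 it is tied to the methylene C6. C4 carries the bromine and sits between C6 and the methylene end C5. On the way to `CO[C:1](=[O:9])[CH2:3][CH2:5][C:4](Br)=[CH2:6]` the new bond is C3-C5, and O9-C6 breaks. C1-O9 rises to a double bond and so does C6-C4. C3-C1 drops to a single bond, and C4-C5 drops to a single bond as well. The reacting atoms form a ring of six at the transition state, a chair.

What would one say with no computer at hand? The forecaster reasoned that the methoxy group on C1 makes the vinyl side rich in electrons, so that the climb should come out somewhat below that of a plain allyl vinyl ether. It thought that the bromine on C4 takes no direct part and would change things only slightly. For the energy of reaction, the forecaster argued that an ester carbonyl replaces an enol ether double bond, so the step should release a great deal of energy.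

Now we need a convention: the level is ωB97M-V/def2-TZVP//B3LYP-D3(BJ)/def2-SVP in the gas phase and the energies are given in electronic energy, unless something else is named; a barrier is counted from the reactant at its lowest located minimum. The saddle point then stands at a barrier in electronic energy above the reactant at its lowest located minimum at ωB97M-V/def2-TZVP//B3LYP-D3(BJ)/def2-SVP in the gas phase that comes to 25.0 kcal/mol. The blind forecast of 25.0 kcal/mol for the barrier in electronic energy above the reactant at its lowest located minimum at ωB97M-V/def2-TZVP//B3LYP-D3(BJ)/def2-SVP in the gas phase was exactly right, which counts as a hit. Between the two ends of the step we find a reaction energy of -37.4 kcal/mol in electronic energy between the separate, relaxed molecules of the two sides at ωB97M-V/def2-TZVP//B3LYP-D3(BJ)/def2-SVP in the gas phase. On that quantity, the blind forecast of -26.0 kcal/mol for the reaction energy in electronic energy between the separate, relaxed molecules of the two sides at ωB97M-V/def2-TZVP//B3LYP-D3(BJ)/def2-SVP in the gas phase was 11.4 kcal/mol too high.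

That was one way to quote the climb, and we walk through the others. Zero-point energy is the vibrational energy that a molecule keeps even in its lowest vibrational state. Including it, we have a barrier in electronic energy with zero-point energy above the reactant at its lowest located minimum at ωB97M-V/def2-TZVP//B3LYP-D3(BJ)/def2-SVP in the gas phase that comes to 23.7 kcal/mol. Next on the board goes a barrier in enthalpy above the reactant at its lowest located minimum at ωB97M-V/def2-TZVP//B3LYP-D3(BJ)/def2-SVP in the gas phase that comes to 23.4 kcal/mol. After that comes a barrier in free energy (harmonic, 1 atm) above the reactant at its lowest located minimum at ωB97M-V/def2-TZVP//B3LYP-D3(BJ)/def2-SVP in the gas phase that comes to 24.5 kcal/mol. With the other treatment of the low modes we write a barrier in free energy (low modes after Grimme, 1 atm) above the reactant at its lowest located minimum at ωB97M-V/def2-TZVP//B3LYP-D3(BJ)/def2-SVP in the gas phase that comes to 24.0 kcal/mol. Changing the standard state leaves us with a barrier in free energy (harmonic, 1 M) above the reactant at its lowest located minimum at ωB97M-V/def2-TZVP//B3LYP-D3(BJ)/def2-SVP in the gas phase that comes to 24.5 kcal/mol.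

Finally we keep the geometries and change the level: with the saddle point and the minima on both sides kept as optimised at B3LYP-D3(BJ)/def2-SVP, the barrier in electronic energy above the reactant at its lowest located minimum in the gas phase comes to 21.1 kcal/mol at B3LYP-D3(BJ)/def2-SVP, 24.7 kcal/mol at M06-2X/6-31G(d), 26.4 kcal/mol at ωB97X-D/def2-SVP, 25.4 kcal/mol at ωB97X-D/def2-TZVP and 25.0 kcal/mol at ωB97M-V/def2-TZVP. Taking the geometry's own level as the reference, set against B3LYP-D3(BJ)/def2-SVP, M06-2X/6-31G(d)//B3LYP-D3(BJ)/def2-SVP raises the barrier, counted from the reactant at its lowest located minimum, by 3.6 kcal/mol, both in electronic energy in the gas phase. Likewise, set against B3LYP-D3(BJ)/def2-SVP, ωB97X-D/def2-SVP//B3LYP-D3(BJ)/def2-SVP raises the barrier, counted from the reactant at its lowest located minimum, by 5.4 kcal/mol, both in electronic energy in the gas phase. And with the other basis, set against B3LYP-D3(BJ)/def2-SVP, ωB97X-D/def2-TZVP//B3LYP-D3(BJ)/def2-SVP raises the barrier, counted from the reactant at its lowest located minimum, by 4.3 kcal/mol, both in electronic energy in the gas phase.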